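Which bonds have to be made and broken in `[CH2:5]=[N+:1]=[N-:2].COC(=O)C1=CC(=O)[CH:6]=[CH:9]C1=O>>COC(=O)C1=CC(=O)[C@H:6]2[N:2]=[N:1][CH2:5][C@H:9]2C1=O`? Read the labels with me. Two bonds form, C5-C9 and N2-C6, and no bond breaks outright. C5-N1 drops to a single bond. C9-C6 drops to a single bond. And N1-N2? It is drawn as a double bond on both sides of the arrow.

Now the partners. On the left you have diazomethane, a chain of three atoms: the methylene carbon C5, then N1 with a formal plus charge, then N2 with a formal minus charge. The other partner is a six-membered ring with two ketone groups and two carbon-carbon double bonds. One of those double bonds carries the ester group. The other is C9-C6, with one hydrogen on each of its carbons, and that is the one that reacts.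

Where does each end of the chain go? C5 bonds to C9, and N2 bonds to C6. Which carbon is which? C9 stands next to the ketone carbon that is joined to the ester-bearing ring carbon, and C6 stands next to the other ketone carbon. The product therefore has a new ring, running C6, N2, N1, C5, C9 and back to C6, fused to the old ring at C9-C6. What has become of the nitrogens? They remain in the product as a double-bonded pair, C5 is a methylene between N1 and C9, and the formal charges are gone. C6 and C9 each keep one hydrogen and are stereocentres as drawn. The ester group and its double bond are drawn unchanged.

How many saddle points does this take? This step has one, and there the reacting atoms C5, N1, N2, C6 and C9 form a ring of five atoms.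

Each number in a solvent rests on single points at the gas-phase geometries, in electronic energy at B3LYP-D3(BJ)/def2-SVP, and is set against the gas phase; the barrier is counted from the complex of the two partners; up to 0.5 kcal/mol counts as about the same. For this step the calculation finds a barrier of 13.5 kcal/mol in the gas phase. Acetonitrile lowers the barrier by 2.6 kcal/mol in the conductor-like model and lowers it by 2.7 kcal/mol in SMD. Toluene lowers the barrier by 1.4 kcal/mol in the conductor-like model and lowers it by 1.2 kcal/mol in SMD. Acetonitrile leaves the barrier 1.2 kcal/mol below where toluene leaves it, both in the conductor-like model. Charges are IAO charges. The labelled atoms are the methylene carbon C5, the diazo nitrogens N1 and N2, and the ring carbons C6 and C9: C5-C9 and N2-C6 form at them, C5-N1 drops to a single bond, and C9-C6 drops to a single bond. The labelled atoms bear 0.23 e less charge, whatever its sign, at the transition state than at the reactant end of the path. Of every 100 steps computed alike whose labelled atoms bear over 0.10 e less charge, signs aside, at the transition state, acetonitrile in the conductor-like model lowers the barrier in 31, leaves it about the same in 36 and raises it in 33: this step is one of the 31 with the lower barrier; in SMD acetonitrile lowers this step's barrier.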